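`C[C:4][O:1]C.C[SiH:5](C)C`

At the reacting carbon C4 sit a methyl group and the methoxy oxygen O1, and at the reacting silicon Si5 sit three methyl groups and the hydrogen H5: `C[C:4][O:1]C.C[SiH:5](C)C>>C[C@@H:4]([O:1]C)[Si:5](C)(C)C`. As drawn, from left to right, this step is an insertion of a singlet carbene into the Si-H bond of a hydrosilane. The left side holds two separate molecules: the carbene `C[C:4][O:1]C`, in which C4 carries two bonds and no hydrogen, and the hydrosilane `C[SiH:5](C)C`, which is trimethylsilane. The right side holds one molecule, `C[O:1][C@H:4](C)[Si:5](C)(C)C`, an ether whose carbon C4 bears the trimethylsilyl group. Two bonds are new there, C4-Si5 and C4-H5, and one is gone, Si5-H5. The product's C4 carries four different groups: the methyl group, O1, Si5 and the former H5. It is a stereocentre, drawn as one of two mirror forms. Both reaction energies are taken between the separate, relaxed molecules of the two sides, the reactant side's energy being taken off the product side's; the class is one in which two molecules become one; a single level serves throughout, B3LYP-D3(BJ)/def2-SVP in the gas phase, for geometries and harmonic frequencies too. In electronic energy the reaction energy is -75.2 kcal/mol, with zero-point energy -70.2 kcal/mol: this step's correction comes to +5.0 kcal/mol. Joining two molecules into one turns part of their free motion into vibrations; each vibration holds zero-point energy even at absolute zero, and the product side carries more of that energy. For the 22,029 computed steps of whatever class in which two molecules become one, the largest with 28 non-hydrogen atoms, the middle one of the corrections is +4.5 kcal/mol; four in five stay between +3.4 kcal/mol and +5.6 kcal/mol; a step of an unknown class can go by this: add 4.5 kcal/mol to its electronic reaction energy, give or take 1.1 kcal/mol. That margin comes from the classes counted, most of them cycloadditions, and holds less often outside them. +5.0 kcal/mol is the median correction of 39 counted steps of this one class; four in five of them lie from +4.4 kcal/mol to +5.6 kcal/mol; this step lies inside that range. The class's rule gives a further step's reaction energy with zero-point energy as its electronic reaction energy plus 5.0 kcal/mol, give or take 0.6 kcal/mol, as far as that range reaches from the median; the margins told here describe the correction's spread, not the reaction energy's accuracy. For this step the coarser estimate is -70.7 kcal/mol, the computed value -70.2 kcal/mol: 0.5 kcal/mol away, inside the coarser rule's margin of 1.1 kcal/mol. The class's rule on this step: -75.2 kcal/mol plus 5.0 kcal/mol gives -70.2 kcal/mol, which is the computed value to the tenth; on this step the class's rule is the closer of the two.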